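Which bonds have to be made and broken in `CS[C:7](=[S:2])[O:6][C:8](C)(C)[CH3:4]>>CS[C:7]([SH:2])=[O:6].C[C:8](C)=[CH2:4]`?

As drawn, from left to right, this step is a Chugaev elimination.

The bond to make is H4-S2, and the two to break are H4-C4 and C8-O6. Start on the left, with the single reactant. Its carbon C7 has three partners: S2 by a double bond, O6 by a single bond, and a methylthio group. O6 is also bonded to C8, which bears three methyl groups. One of these methyl groups is C4, and H4 is one of its hydrogens. On the right stand two molecules. One is built on C7, which bears the methylthio group and S2, and S2 is now a thiol sulfur. The other is an alkene of four carbons, with two methyl groups on C8. O6-C7 rises to a double bond, C7-S2 drops to a single bond, and C4-C8 rises to a double bond.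

A reaction energy is the difference between the separate, relaxed molecules of the two sides; one set of geometries, optimised at B3LYP-D3(BJ)/def2-SVP, serves both levels; the comparison is of electronic energies in the gas phase. For this step the calculation gives a reaction energy of 14.1 kcal/mol at M06-2X/def2-TZVP and of 12.9 kcal/mol at ωB97M-V/def2-TZVP: a shift of -1.2 kcal/mol. Within the class, over 148 counted steps, shifts run from -1.5 kcal/mol to -0.3 kcal/mol in eight cases of ten, with a median of -0.8 kcal/mol; among those counted, this step lies inside that span. On a further step of the class, take 0.8 kcal/mol off its reaction energy at M06-2X/def2-TZVP to estimate the one at ωB97M-V/def2-TZVP; 0.7 kcal/mol is the margin, as far as that span reaches from the median; the margin is on the shift between the two levels alone, not on how accurate either level is. Worked on this step, 14.1 kcal/mol less 0.8 kcal/mol makes 13.3 kcal/mol; the calculation at ωB97M-V/def2-TZVP has 12.9 kcal/mol, a gap of 0.4 kcal/mol, inside the margin.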